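`c1csc([C:8]#[N+:1][O-:2])c1.CCS[CH:3]=[CH2:5]`

Let us start with the ring of five atoms in which the bonds change, and put it on the board: C8, N1, O2, C5 and C3, in that order, with C3 joined back to C8. Here is the whole reaction as drawn: `c1csc([C:8]#[N+:1][O-:2])c1.CCS[CH:3]=[CH2:5]>>CCS[C@H:3]1[C:8](c2cccs2)=[N:1][O:2][CH2:5]1`.

On the left we have two separate molecules. In `[O-:2][N+:1]#[C:8]c1cccs1` the atoms C8, N1 and O2 form a chain of three. C8 carries the thiophene ring, attached at the carbon next to sulfur, and C8 is drawn with a triple bond to N1. N1 bears a formal positive charge and O2 a formal negative charge. In `[CH2:5]=[CH:3]SCC` we find the other two atoms of our ring, C3 and C5, drawn with a double bond between them. C3 carries the ethylthio group and one hydrogen, and C5 is a methylene end.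

On the right we have one molecule, `CCS[C@@H:3]1[CH2:5][O:2][N:1]=[C:8]1c1cccs1`, and the formal charges are gone. Two bonds form: C8-C3 and O2-C5. The new bond C8-C3 joins the carbon that carries the thiophene ring to the carbon that carries the sulfur of the ethylthio group. The new bond O2-C5 joins the oxygen to the methylene end. C3-C5 drops to a single bond. C8-N1 is drawn triple on the left and double on the right. C3 has four different neighbours on the right, so it is a stereocentre, and the drawing gives it one configuration.

As drawn, from left to right, this step is a 1,3-dipolar cycloaddition of a nitrile oxide to an alkene.

We want numbers for the climb now, so we fix our terms. Unless something else is named, an energy here is an electronic energy at B3LYP-D3(BJ)/def2-SVP in the gas phase and a barrier is counted from the complex of the two partners. The charges are IAO charges and the bond orders are of Wiberg's kind, in the IAO basis.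

We keep our eyes on the two pairs of atoms that the drawing joins, C8 with C3 and O2 with C5. How far apart are they, and what bond orders do they carry, partway up the climb? At 26% of the stretch of the path in which the bonds change, the electronic energy at B3LYP-D3(BJ)/def2-SVP in the gas phase is 16.8 kcal/mol above the complex of the two partners, with C8-C3 at 2.30 Å (bond order 0.20), O2-C5 at 2.31 Å (0.17).

Now the saddle point itself. Where does the transition state lie? The transition state lies at 37% of the stretch of the path in which the bonds change. How high does it stand? The calculation gives a barrier that comes to 17.9 kcal/mol above the complex of the two partners, in electronic energy at B3LYP-D3(BJ)/def2-SVP in the gas phase. Beside it stands a barrier that comes to 20.5 kcal/mol above the complex of the two partners, in electronic energy at ωB97M-V/def2-TZVP//B3LYP-D3(BJ)/def2-SVP in the gas phase. How far have C8-C3 and O2-C5 come at that saddle point, taken as a pair? The two forming bonds have made 31% of their change in bond order at the transition state, on average: by that measure (under 40% early, over 60% late) it is early; where it lies on the way, in per cent of the stretch, is another measure. The path has a single stage.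

Past the saddle point, we look at C8-C3 and O2-C5 once more. At 73% of the stretch of the path in which the bonds change, the electronic energy at B3LYP-D3(BJ)/def2-SVP in the gas phase is 0.3 kcal/mol above the complex of the two partners, with C8-C3 at 1.77 Å (bond order 0.80), O2-C5 at 1.89 Å (0.67). At 73% of that stretch the path is not yet at its end: the energy there lies 35.9 kcal/mol above the minimum at the product end of the path. The calculation puts the step at a reaction energy of -35.6 kcal/mol between the minima at the two ends of the path, in electronic energy at B3LYP-D3(BJ)/def2-SVP in the gas phase. B3LYP-D3(BJ)/def2-SVP puts this step's reaction energy too high: on the same geometries ωB97M-V/def2-TZVP gives -44.2 kcal/mol.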